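`c1cc(-c2ccoc2)[n:1][c:5]([N:6]=[N+:9]=[N-:2])c1>>c1cc(-c2ccoc2)[n:1]2[n:2][n:9][n:6][c:5]2c1`

`N#Cc1ccc(-c2ccc[c:5]([N:6]=[N+:9]=[N-:2])[n:1]2)cc1>>N#Cc1ccc(-c2ccc[c:5]3[n:6][n:9][n:2][n:1]23)cc1`

The pair shown is made of two reactions of a single class: each time, from left to right as drawn, an azide-tetrazole ring closure.

Common core, for later me: a pyridine ring with ring nitrogen N1, its neighbour C5, and an azide chain on C5 that runs N6, N9, N2 outward from the ring. The 3-furyl member and the 4-cyanophenyl member both have this core, and the labels mean the same atoms in each, which lets me tell the bond changes once.

Left-hand side of each reaction: one open-chain azide, with a formal plus on N9 and a formal minus on N2. Right-hand side: one bicyclic molecule with those two formal charges gone. The new bond is N1-N2, joining the end of the chain to the ring nitrogen. As drawn, neither member loses a bond outright. C5-N6 gains double-bond character. The drawn product carries a five-membered tetrazole ring fused to the six-membered pyridine ring.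

The one changed group is the substituent on the ring carbon bonded to N1, the neighbour other than C5. The 3-furyl member has a furan ring there; the 4-cyanophenyl member has a benzene ring with a cyano group para to the bond to pyridine. On both sides the group stands on that same carbon, next to N1, the ring atom that takes up the new bond.

Lower means more negative or less positive, and a lower member is named only where the two differ by more than 1.0 kcal/mol; the reaction energies compared are electronic ones, for the gas phase; for both members the reaction energy is taken between the reactant and the product, each at its lowest located minimum, right-hand side less left-hand side; structures are not part of the comparison: reactants and products are those optimised at B3LYP-D3(BJ)/def2-SVP for both levels. At B3LYP-D3(BJ)/def2-SVP the 3-furyl member shows a reaction energy of 0.0 kcal/mol, the 4-cyanophenyl member one of 4.1 kcal/mol: the 3-furyl member is lower in reaction energy by 4.1 kcal/mol. At B3LYP-D3(BJ)/def2-TZVP the reaction energy of the 3-furyl member is 0.3 kcal/mol and that of the 4-cyanophenyl member 3.7 kcal/mol; the 3-furyl member's reaction energy is the lower of the two, by 3.4 kcal/mol. The 4-cyanophenyl member's reaction energy less the 3-furyl member's equals the energy of an exchange on paper, in which the 4-cyanophenyl member's reaction runs forwards and the 3-furyl member's backwards. On going from B3LYP-D3(BJ)/def2-SVP to B3LYP-D3(BJ)/def2-TZVP the reaction energy of the 3-furyl member shifts by +0.3 kcal/mol, the one of the 4-cyanophenyl member by -0.4 kcal/mol; that takes the difference from +4.1 kcal/mol to +3.4 kcal/mol: a change of 0.7 kcal/mol. Within the class (447 counted pairs from 391 reactions), the median shift of a reaction energy is 0.1 kcal/mol in size, the median change of a difference 0.1 kcal/mol; eight in ten differences change by 0.3 kcal/mol or less; of 162 pairs with a lower member at B3LYP-D3(BJ)/def2-SVP, that member is still the lower at B3LYP-D3(BJ)/def2-TZVP in 153, the other one in none, and the call is too close in 9; this pair is one of the pairs counted for the class. On a further pair from this class, no correction is applied: the difference at B3LYP-D3(BJ)/def2-SVP is taken over at B3LYP-D3(BJ)/def2-TZVP, and eight times out of ten that misses by 0.3 kcal/mol or less; of the 162 ranked pairs the ranking survives in 153; single reaction energies are shifted no more than differences in this class: 0.1 kcal/mol against 0.1 kcal/mol in the median; the counts compare one setting with the other and give no verdict on either level. For this pair the rule is off by 0.7 kcal/mol, a miss outside the 0.3 kcal/mol that covers eight pairs in ten; and the 3-furyl member keeps the lower reaction energy from B3LYP-D3(BJ)/def2-SVP to B3LYP-D3(BJ)/def2-TZVP.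

How often such an estimate holds was counted on some computed cases of the class; for further cases it may hold less often.

B3LYP-D3(BJ)/def2-TZVP puts the reaction energies too high: on the same geometries ωB97M-V/def2-TZVP gives -4.7 kcal/mol for the 3-furyl member and -1.8 kcal/mol for the 4-cyanophenyl member. In electronic energy the step for the 3-furyl member is therefore downhill, not uphill.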